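I take the drawing as it stands: `CO[C:9]1=[C:5](C)[CH2:8]C[CH2:3]1>>CO[C:9]1=[CH:3]C[CH:8]=[C:5]1C.[H][H]`. The step drawn here, read from left to right, is a loss of dihydrogen from a five-membered ring (a 1,4-elimination across the ring).

The forecaster's first thought was that H8 and H3 should leave in one event. I check the atoms before going on. The ring has five members: C9, C5, C8, C3 and one methylene carbon between C8 and C3. C9 carries the methoxy group. C5 carries the methyl group. C9-C5 is the ring double bond. C8 bears H8 and C3 bears H3, so those two carbons flank the double bond. By the drawing, H8-C8 and C3-H3 break and H8-H3 forms. C8-C5 rises to a double bond. C9-C3 rises to a double bond. C5-C9 drops to a single bond. The product ring holds two double bonds joined by C5-C9.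

The forecaster reasoned that the step should be costly. It reasoned that two strong carbon-hydrogen bonds would be lost and only one bond between the hydrogens gained. The new pair of double bonds should repay a small part of that. The forecaster thought that H8 and H3 would start rather far apart in a five-membered ring. It argued that this would demand heavy stretching and push the barrier up. The methoxy group on C9 should help a little, and the methyl group on C5 should help more weakly. The forecaster inferred one figure for the barrier from these costs.

The same stretching should show in the lengths. The forecaster expected C3-H3 to be strongly stretched at the transition state. It expected H8-H3 to lie close to the length in free dihydrogen but still longer. Making and breaking should both be advanced and neither complete, so the forecaster judged the transition state central.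

Now I leave the forecast and go to the calculation. I want the energy of the step. Unless something else is named, barriers are counted from the minimum at the reactant end of the path and given in electronic energy, in the gas phase, at ωB97X-D/def2-TZVP//B3LYP-D3(BJ)/def2-SVP. I begin with the balance between the two ends, and the calculation has a reaction energy of 28.9 kcal/mol between the minima at the two ends of the path, in electronic energy at ωB97X-D/def2-TZVP//B3LYP-D3(BJ)/def2-SVP in the gas phase. Now the climb. Keeping the structures of the saddle point and of the minima on both sides as B3LYP-D3(BJ)/def2-SVP gave them, the barrier in electronic energy above the minimum at the reactant end of the path in the gas phase is 59.8 kcal/mol at B3LYP-D3(BJ)/def2-SVP, 65.0 kcal/mol at M06-2X/6-311+G(d,p), 60.0 kcal/mol at PBE0-D3(BJ)/def2-TZVP, 63.7 kcal/mol at ωB97M-V/def2-TZVP and 65.3 kcal/mol at ωB97X-D/def2-TZVP. The blind forecast of 60.0 kcal/mol for the barrier in electronic energy above the minimum at the reactant end of the path at ωB97X-D/def2-TZVP//B3LYP-D3(BJ)/def2-SVP in the gas phase came out 5.3 kcal/mol too low.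

I move to the structure at the top of the climb. The saddle point carries a single imaginary frequency of 1463i cm-1. I look at the motion in that mode. H8-H3 makes up 45% of the stretching of the three forming and breaking bonds in the imaginary mode. H8-C8 makes up 27% of the stretching of the three forming and breaking bonds in the imaginary mode, and C3-H3 makes up 27% of the stretching of the three forming and breaking bonds in the imaginary mode.

Lengths are next, and I anchor them at the start of the path. I write down H8-C8 measuring 1.11 Å at the reactant end of the path and C3-H3 measuring 1.11 Å. I go to the saddle point and note C3-H3 measuring 1.56 Å at the transition state. The forecast of 1.42 Å for C3-H3 came out 0.14 Å too short. Turning to the partner on the other carbon, H8-C8 at the transition state, 1.56 Å, and C3-H3, 1.56 Å, are about the same. Dihydrogen itself comes out with H8-H3 measuring 0.76 Å at the product end of the path. I keep that value in mind and return to the saddle point, which has H8-H3 measuring 1.01 Å at the transition state. The forecast of 1.02 Å for H8-H3 came out 0.01 Å too long, which counts as a hit.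

I turn from distances to bonding. Charges are IAO charges and bond orders are Wiberg bond orders in the IAO basis, at B3LYP-D3(BJ)/def2-SVP. For the bonds drawn as changing, I note an H8-H3 bond order of 0.47 at the transition state, an H8-C8 bond order of 0.41 and a C3-H3 bond order of 0.41. The bond order of H8-C8 at the transition state, 0.41, and that of C3-H3, 0.41, are about the same. Inside the ring I note a C8-C5 bond order of 1.37 at the transition state, a C9-C3 bond order of 1.32 and a C5-C9 bond order of 1.38.

The departing hydrogens deserve a look too. I start from a charge of 0.11 e on H8 at the reactant end of the path and a charge of 0.12 e on H3. At the saddle point I write down a charge of -0.01 e on H8 at the transition state and a charge of 0.01 e on H3. For the carbons that lose them I start from a charge of -0.23 e on C8 at the reactant end of the path and a charge of -0.26 e on C3. The saddle point gives them a charge of -0.16 e on C8 at the transition state and a charge of -0.23 e on C3.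

One question remains. How far along is the whole event at the top? H8-H3 has covered 47% of the way to its product bond order. H8-C8 has covered 56% of the way to its product bond order, and C3-H3 has covered 56% of the way to its product bond order. At the transition state, H8-C8 and C3-H3 are about equally far along. The three changes carry a synchronicity of 0.94 at the transition state. On average the three forming and breaking bonds stand at 53% of their change in bond order at the transition state. The blind forecast that the transition state would be central holds: the transition state is central.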